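Let us read the drawing before anything else: `O=C1CC[N+:2](=[CH2:6])[N-:5]1.COC(=O)C[C:7]#[CH:1]>>COC(=O)C[C:7]1=[CH:1][CH2:6][N:2]2CCC(=O)[N:5]21`. On the left stands the ring `[CH2:6]=[N+:2]1CCC(=O)[N-:5]1`, where N2 carries the exocyclic methylene C6 and its neighbour N5 carries the formal negative charge and the ring carbonyl carbon. The alkyne `[CH:1]#[C:7]CC(=O)OC` has a terminal carbon C1 with its hydrogen and an internal carbon C7. C6-C1 forms, N5-C7 forms, C1-C7 drops to a double bond, and C6-N2 drops to a single bond. The group that varies stands on C7, one of the two atoms of the new N5-C7 bond: (methoxycarbonyl)methyl in the reaction above, cyanomethyl in `[CH:1]#[C:7]CC#N`. Both groups present a methylene to C7, and the ester group or the cyano group stands on that methylene.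

What should a change at that position do? The forecaster reasoned that neither group was conjugated with the triple bond, and that each could reach the alkyne only inductively across the methylene. It expected the cyano group to pull harder and to activate its alkyne a little. It thought the ester carbonyl oxygen might give a small electrostatic stabilisation near the cationic nitrogen. The forecaster concluded that these small effects would pull opposite ways, and that the two barriers would be very close with the cyanomethyl member a touch lower.

What follows is electronic energy at ωB97M-V/def2-TZVP on geometries from B3LYP-D3(BJ)/def2-SVP in the gas phase, with each barrier counted from the separated molecules, wherever nothing else is named. As for which member comes out where, the blind forecast that the two barriers would come out about the same does not hold: the barrier in electronic energy above the separated molecules at ωB97M-V/def2-TZVP//B3LYP-D3(BJ)/def2-SVP in the gas phase for the (methoxycarbonyl)methyl member, 3.1 kcal/mol, is lower than that for the cyanomethyl member, 6.0 kcal/mol. In the calculation, the barrier in electronic energy above the separated molecules at ωB97M-V/def2-TZVP//B3LYP-D3(BJ)/def2-SVP in the gas phase of the (methoxycarbonyl)methyl member lies 2.9 kcal/mol below that of the cyanomethyl member. The blind forecast of 0.5 kcal/mol for the gap between the two barriers in electronic energy above the separated molecules at ωB97M-V/def2-TZVP//B3LYP-D3(BJ)/def2-SVP in the gas phase came out 2.4 kcal/mol too small.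

Now we go to the two saddle points. We take N5-C7 at the carbon that bears the group. In the optimised structures, N5-C7 at the transition state of the (methoxycarbonyl)methyl member, 2.39 Å, is longer than that bond at the transition state of the cyanomethyl member, 2.34 Å. Then C6-C1 at the terminal carbon: C6-C1 at the transition state of the cyanomethyl member, 2.16 Å, is longer than that bond at the transition state of the (methoxycarbonyl)methyl member, 2.11 Å.

We also want to know how far the bonds have come. The bond orders are of Wiberg's kind, in the IAO basis, at B3LYP-D3(BJ)/def2-SVP. On that scale, the two members are about the same in the mean share of their change in bond order that the two forming bonds have made and the synchronicity, all at the transition state. Placed along the path, the transition state is early in both members.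

The step ends at `COC(=O)CC1=CCN2CCC(=O)N12` and `N#CCC1=CCN2CCC(=O)N12`. For these two products, the reaction energy in electronic energy between the separate, relaxed molecules of the two sides at ωB97M-V/def2-TZVP//B3LYP-D3(BJ)/def2-SVP in the gas phase for the cyanomethyl member, -63.2 kcal/mol, and that for the (methoxycarbonyl)methyl member, -62.9 kcal/mol, are about the same. We close with a second pair of barriers: the barrier in electronic energy above the separated molecules at B3LYP-D3(BJ)/def2-SVP in the gas phase for the (methoxycarbonyl)methyl member, -2.6 kcal/mol, is lower than that for the cyanomethyl member, 1.2 kcal/mol.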